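What could the forecaster see, and what not? It had the two drawn structures, the list of bonds that change, and the question put to it. It had no length, no bond order and no energy from any calculation.

What do the structures say? The reactant is `C1C[C:4]1=[CH:5][O:8][CH3:1]`: a three-membered carbon ring whose ring carbon C4 carries a double bond to C5 outside the ring, C5 is bonded to O8, and O8 bears the methyl carbon C1. The product is `C1C[C:4]1([CH:5]=[O:8])[CH3:1]`: the three-membered ring is kept, C4 now carries both the methyl carbon C1 and the aldehyde carbon C5. Between the two drawings C1-O8 breaks and C1-C4 forms. C4-C5 drops to a single bond, and C5-O8 rises to a double bond. The reacting atoms C1, O8, C5 and C4 make up a ring of four atoms at the transition state.

How did the forecaster reason toward a barrier? The forecaster reasoned that the methyl carbon has neither lone pairs nor low-lying orbitals that could help it bridge from oxygen to carbon. It reasoned that both partial bonds to the methyl group would therefore be long and weak at the transition state. The forecaster judged such an unassisted shift of an alkyl group to be among the most costly electronic arrangements a step of this kind could have, so it expected the barrier to be very large. It thought that the gain in energy on the product side would do more for the product than for the barrier.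

How did it reason toward the look of the transition state? The forecaster thought that the gain in energy would pull the transition state toward the reactant. It argued that the geometric demands of the bridging methyl group would keep both reacting bonds stretched to a like degree, so it expected a central transition state. The forecaster expected the forming bond to be the longer of the two, because it thought carbon-carbon contacts to be inherently longer than carbon-oxygen contacts.

Bond orders (Wiberg, IAO basis) and IAO charges are ours, at B3LYP-D3(BJ)/def2-SVP on the geometries of the data set of Grambow, Pattanaik and Green, as is any energy named at that level. The saddle point and the energies at ωB97X-D3/def2-TZVP are that set's own: electronic energies in the gas phase, each side as the set optimised it. The set checked that the motion of the imaginary mode fits the bonds that change, and it reports no path followed down from the saddle point. In the set the step runs the other way round, from the side told here as the product; the barrier at the set's level is counted from the set's own energies of the saddle point and of the side told here as the reactant.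

Where does the methyl carbon stand relative to oxygen? The optimised structures have C1-O8 at 1.41 Å in the reactant and C1-O8 at 2.00 Å at the transition state. On this breaking bond: the forecast of 1.95 Å for C1-O8 came out 0.05 Å too short, which counts as a hit.

And relative to the ring carbon? The saddle point shows C1-C4 at 2.33 Å, beside C1-C4 at 1.50 Å in the product. The blind forecast of 2.15 Å for C1-C4 at the transition state came out 0.18 Å too short.

How much bonding does the methyl carbon keep at the saddle point? The computed bond orders show C1-O8 with a bond order of 0.42 and C1-C4 with a bond order of 0.41. The other two sides of the four-atom ring appear as C4-C5 with a bond order of 1.32 and C5-O8 with a bond order of 1.55. The motion at the saddle point has a single imaginary frequency of 831i cm-1.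

How far has each bond come? In shares of the change: C1-O8 stands at 57% of its change in bond order at the transition state, and C1-C4 stands at 40% of its change in bond order. At the transition state, C1-C4 is less advanced than C1-O8. For the pair as a whole, the two forming and breaking bonds have made 49% of their change in bond order on average at the transition state. As to the position of the saddle point, the blind forecast that the transition state would be central holds: the saddle point is central.

What do the charges show? On the methyl carbon the calculation finds a charge of -0.18 e on C1 in the reactant and a charge of -0.26 e on C1 at the transition state. The ring carbon has a charge of -0.11 e on C4 in the reactant and a charge of -0.21 e on C4 at the transition state. The oxygen has a charge of -0.32 e on O8 in the reactant and a charge of -0.36 e on O8 at the transition state.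

How do the two sides compare in energy? The step has a reaction energy that comes to -33.8 kcal/mol. The way back meets a 110.0 kcal/mol reverse barrier above the product.

How high is the barrier? The computed saddle point gives a barrier of 76.2 kcal/mol above the reactant. On that height, the blind forecast of 55.0 kcal/mol for the barrier came out 21.2 kcal/mol too low.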